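The reaction is `O=C[CH2:4][O:1][CH:5]=[O:7]>>[O+:7]#[C-:5].[H][H].O=C[CH:4]=[O:1]`, in which one molecule gives three. How high is the barrier above the reactant, and what are the four lengths H4-H5, C5-H5, C4-H4 and O1-C5 at the transition state? The answer is wanted in the following convention. The energies at ωB97X-D3/def2-TZVP are enthalpies in the gas phase, each side as the set optimised it, the molecules of a side together as one complex: the energies and the saddle point come from the data set of Grambow, Pattanaik and Green, which checked that the motion of the imaginary mode fits the bonds that change and reports no path followed down from the saddle point. Ours, at B3LYP-D3(BJ)/def2-SVP on the set's geometries, are the bond orders (Wiberg, IAO basis), the IAO charges and any energy named at that level.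

Which bonds change? The reactant `O=C[CH2:4][O:1][CH:5]=[O:7]` is a formate ester: O1 joins the methylene carbon C4 to the formyl carbon C5, which carries H5 and the double bond to O7. In the products C5 and O7 are left as carbon monoxide, their double bond now a triple bond, H5 and H4 are bonded to each other, and C4 has a double bond to O1. Thus H4-H5 forms, while C5-H5, C4-H4 and O1-C5 each break.

What shape does the transition state have? The reacting atoms C4, H4, H5, C5 and O1 form a ring of five atoms.

How long are the four bonds in that ring? For reference, the ester linkage has O1-C5 at 1.34 Å in the reactant. The optimised saddle point shows H4-H5 at 0.89 Å and C5-H5 at 1.53 Å and C4-H4 at 1.57 Å and O1-C5 at 1.91 Å at the transition state.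

How far has each bond come there? On the three breaking bonds: C5-H5, C4-H4 and O1-C5 are about equally far along at the transition state. For the new bond, H4-H5 has made 52% of its change in bond order at the transition state. Over all four, the four forming and breaking bonds have made 61% of their change in bond order on average, and the transition state is late.

How high is the climb? The calculation gives a 74.3 kcal/mol barrier above the reactant.

Where does the product side stand? The computed result is a 41.0 kcal/mol reaction energy. For the way back there is a reverse barrier of 33.4 kcal/mol above the products' complex.

In short: a barrier of 74.3 kcal/mol above the reactant at ωB97X-D3/def2-TZVP; H4-H5 at 0.89 Å and C5-H5 at 1.53 Å and C4-H4 at 1.57 Å and O1-C5 at 1.91 Å at the transition state.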